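Which bonds have to be made and broken in `[N-:2]=[N+:5]=[O:3].C=CCN1C(=O)[CH:9]=[CH:8]C1=O>>C=CCN1C(=O)[C@H:9]2[O:3][N:5]=[N:2][C@H:8]2C1=O`, among the labelled atoms N2, N5, O3, C8 and C9?

The step drawn here, read from left to right, is a 1,3-dipolar cycloaddition of nitrous oxide to an alkene.

What are the two molecules? One is nitrous oxide, `[N-:2]=[N+:5]=[O:3]`, a chain of three atoms with N5 in the middle and N2 and O3 at the ends. N5 carries the formal plus charge, N2 the formal minus charge and O3 no charge, and both links of the chain are drawn double. The other, `C=CCN1C(=O)[CH:9]=[CH:8]C1=O`, is a maleimide: a five-membered ring of one nitrogen, two carbonyl carbons, C8 and C9. An allyl group is attached to the ring nitrogen.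

Which atom meets which? O3 bonds to C9, and N2 bonds to C8. O3-C9 forms and N2-C8 forms, so two bonds form. At the saddle point the reacting atoms N2, N5, O3, C9 and C8 form a ring of five atoms.

What becomes of the bonds already present? Every pair of atoms joined on the left remains joined on the right. O3-N5 drops to a single bond. C9-C8 drops to a single bond. N2-N5 is drawn double on both sides.

What sits at the reacting atoms? C9 and C8 each carry one hydrogen and each are joined to one carbonyl carbon of the ring. N2, N5 and O3 carry no other group. The double bond of the allyl group has no labelled atom and is drawn unchanged on the right.

What is new in the product, `C=CCN1C(=O)[C@H:9]2[O:3][N:5]=[N:2][C@H:8]2C1=O`? A five-membered ring of O3, N5, N2, C8 and C9 shares the C8-C9 edge with the maleimide ring. The formal charges are gone, C9 now bears oxygen and C8 now bears nitrogen.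

In this class two molecules meet at the saddle point; level, geometries and harmonic frequencies: B3LYP-D3(BJ)/def2-SVP; ideal gases, 298.15 K, 1 atm each; barriers count from the separated molecules. Added here are the changes in zero-point energy and thermal enthalpy and the entropy term, which is minus the temperature times the change in entropy. In electronic energy 24.4 kcal/mol, in free energy 35.7 kcal/mol: this reaction's correction comes to +11.3 kcal/mol. By itself the entropy term is +11.2 kcal/mol: two molecules that moved freely are one unit at the saddle point, and that motion is now vibration. 76 reactions counted for the class: a median correction of +12.0 kcal/mol, four in five between +11.7 kcal/mol and +12.3 kcal/mol; here it lies under that range. What to try on a further reaction of the class: add 12.0 kcal/mol, allow a margin of 0.3 kcal/mol; at least four cases in five stayed inside that. Here: 36.4 kcal/mol by the sum, 35.7 kcal/mol by the calculation: 0.7 kcal/mol apart, outside the margin.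

How often such an estimate holds was counted on some computed cases of the class; for further cases it may hold less often.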